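Opening thought on seeing `Cl/[C:2]([CH:7]=[CH2:5])=[CH:1]\CCC/[CH:6]=[CH:8]/Cl>>Cl[C:2]1=[CH:7][CH2:5][C@H:8](Cl)[C@H:6]2CCC[C@H:1]12`: the forecaster pictured the chlorinated diene of C5, C7, C2 and C1 reaching across the tether toward the chlorovinyl partner made of C6 and C8.

As drawn, from left to right, this step is an intramolecular Diels-Alder reaction.

Reading the drawing for myself: C2 carries one chlorine and C8 the other. Three methylene carbons link C1 to C6. C1-C6 and C5-C8 are the two bonds that form. C7-C2 rises to a double bond, while C5-C7, C2-C1 and C8-C6 each drop to a single bond. As drawn, the product holds a six-membered ring fused to a five-membered ring. At the saddle point studied here, the ring fusion is trans.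

Now the forecast, height of the barrier to begin with. The forecaster judged that the chlorine on C2 would do little to the reactivity of the diene. It reasoned that the chlorine on C8 would leave the partner close to an unactivated alkene. The tether was thought to help by bringing the ends together. The forecaster thought a trans fusion would demand a twisted tether. The barrier should then land below that of an intermolecular reaction between unactivated partners.

On the lengths, the forecaster reasoned that the tether would pull C1 and C6 together early. That would make C1-C6 the shorter forming bond. It expected C5-C8 to lag because it would be the distal bond and because the chlorine on C8 would slow bonding at that carbon. For the position of the saddle point, both forming bonds were expected to stay far from their product lengths. The diene should meanwhile have flattened already. The forecaster concluded that the transition state would be central.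

So three questions for the calculation, in turn: how high, how long, how far along?

Height comes first, and it needs a convention: here the level is ωB97M-V/def2-TZVP//B3LYP-D3(BJ)/def2-SVP in the gas phase, energies are told in electronic energy with zero-point energy and a barrier is measured from the minimum at the reactant end of the path, save where something else is named. For the question of solvent, the barrier, counted from the reactant at its lowest located minimum, moves by 1.0 kcal/mol on the way from the gas phase into the SMD (solvation model based on density) continuum model of acetonitrile, at B3LYP-D3(BJ)/def2-SVP, in electronic energy: the two values count as about the same. In the second solvent, the barrier, counted from the reactant at its lowest located minimum, moves by 0.5 kcal/mol on the way from the gas phase into the SMD (solvation model based on density) continuum model of toluene, at B3LYP-D3(BJ)/def2-SVP, in electronic energy: the two values count as about the same. Back to the main comparison: in the calculation, keeping the structures of the saddle point and of the minima on both sides as B3LYP-D3(BJ)/def2-SVP gave them, the barrier in electronic energy with zero-point energy above the minimum at the reactant end of the path in the gas phase is 25.7 kcal/mol at B3LYP-D3(BJ)/def2-SVP, 24.7 kcal/mol at B3LYP-D3(BJ)/6-31G(d), 27.0 kcal/mol at B3LYP-D3(BJ)/def2-TZVP, 23.1 kcal/mol at PBE0-D3(BJ)/def2-SVP and 29.3 kcal/mol at ωB97M-V/def2-TZVP. The blind forecast of 27.0 kcal/mol for the barrier in electronic energy with zero-point energy above the minimum at the reactant end of the path at ωB97M-V/def2-TZVP//B3LYP-D3(BJ)/def2-SVP in the gas phase lies 2.3 kcal/mol under the calculated value. The step as a whole comes with a -36.6 kcal/mol reaction energy in electronic energy with zero-point energy between the minima at the two ends of the path at ωB97M-V/def2-TZVP//B3LYP-D3(BJ)/def2-SVP in the gas phase.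

Next the geometry of the saddle point. The optimised structure has C5-C8 at 2.29 Å at the transition state. The forecast of 2.45 Å for C5-C8 is 0.16 Å longer than the calculated value. The other new bond appears in the same structure as C1-C6 at 2.20 Å. The forecast of 2.15 Å for C1-C6 is 0.05 Å shorter than the calculated value and counts as a hit. Side by side, C5-C8 at the transition state, 2.29 Å, is longer than C1-C6, 2.20 Å. For reference, the product structure has C5-C8 at 1.53 Å at the product end of the path and C1-C6 at 1.54 Å.

Last question, how far along. A note on terms: by bond order is meant the Wiberg bond order in the IAO basis, by charge the IAO charge, at B3LYP-D3(BJ)/def2-SVP. In the computed saddle point the new bonds appear as C5-C8 with a bond order of 0.35 at the transition state and C1-C6 with a bond order of 0.35. The old diene skeleton has C7-C2 with a bond order of 1.34, C5-C7 with a bond order of 1.53 and C2-C1 with a bond order of 1.45. The old alkene stands at C8-C6 with a bond order of 1.50. Along the path the bonds change in one stage, and along the path C1-C6 and C5-C8 change together. The same structure carries a synchronicity of 0.98 at the transition state. C5-C8 stands at 34% of its change in bond order at the transition state, and C1-C6 stands at 36% of its change in bond order. On average the two forming bonds stand at 35% of their change in bond order. The blind forecast that the transition state would be central does not hold: this is an early transition state.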